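`C/[N+:2]([CH2-:3])=[CH:4]\C#N.CO[C:1](C)=[CH2:6]`

Seeing the two structures, the forecaster thought of an ylide adding across an enol ether double bond to close a pyrrolidine ring. The forecaster reasoned that the cyano group would drain charge from C4 and make that end of the ylide the one that accepts electrons, which is probably mistaken: the cyano group stabilises negative charge on C4, leaving C3 as the likelier accepting end. It reasoned that the methoxy group on C1 would push electron density toward the methylene carbon C6. The contact between C4 and C6 should on this argument carry the bonding at the saddle point, and it was expected to be the closer of the two contacts. The forecaster argued that the approach of C3 to C1 would be held back, since C1 carries both a methyl and a methoxy group. That second contact was expected to be stretched beyond the other one. For the barrier, the forecaster assumed that a reactive ylide and a favourable pairing of the partners would keep the climb from the complex small. It thought that the cyano group would push the climb up again by lowering the energy of the ylide, and that the substitution at C1 would add to it. From the polarity and the size of the barrier the forecaster concluded that the saddle point should come early on the path, with the ring still open.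

As drawn, the reaction is `C/[N+:2]([CH2-:3])=[CH:4]\C#N.CO[C:1](C)=[CH2:6]>>CO[C@@:1]1(C)[CH2:3][N:2](C)[C@@H:4](C#N)[CH2:6]1`, and partner A is `[CH2-:3]/[N+:2](C)=[CH:4]/C#N`, which bears N2, C3 and C4, and partner B is `[CH2:6]=[C:1](C)OC`, which bears C1 and C6. Two new carbon-carbon bonds appear in the product, C4-C6 and C3-C1, and the product `CO[C@:1]1(C)[CH2:6][C@H:4](C#N)[N:2](C)[CH2:3]1` holds a five-membered ring made of one nitrogen and four carbons. The methoxy and methyl groups stay on C1 and the cyano group stays on C4. The saddle point located for this addition has the exo shape and shows a single imaginary frequency of 393i cm-1. Endo and exo go by the alkene's methyl group here, and not by its ether group.

The geometry comes before any energy. The optimised saddle point has C4-C6 measuring 2.40 Å at the transition state. On this distance, the forecast of 2.15 Å for C4-C6 is 0.25 Å shorter than the calculated value. The other contact appears as C3-C1 measuring 2.34 Å. The forecast of 2.55 Å for C3-C1 is 0.21 Å longer than the calculated value. Set side by side, C3-C1 at the transition state, 2.34 Å, is shorter than C4-C6, 2.40 Å. The forecast that C4-C6 would be the closer contact does not hold. At the far end both contacts have become ordinary single bonds, with C4-C6 measuring 1.56 Å at the product end of the path and C3-C1 measuring 1.56 Å.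

How far has the bonding come at these distances? For what comes next, by bond order is meant the Wiberg bond order in the IAO basis, by charge the IAO charge, at B3LYP-D3(BJ)/def2-SVP. In these terms C4-C6 has covered 28% of the way to its product bond order at the transition state, and C3-C1 has covered 30% of the way to its product bond order. The alkene of partner B is found as C6-C1 with a bond order of 1.53, and the ylide bond as C3-N2 with a bond order of 1.32. A summary index of all the changing bonds is a synchronicity of 0.96 at the transition state. Where the saddle point lies on the path is then the question, and the blind forecast that the transition state would be early holds: this is an early transition state.

The frontier orbitals give the pairing of the partners: the gap from the HOMO of partner B to the LUMO of partner A at B3LYP-D3(BJ)/def2-SVP, 4.6 eV, is smaller than the gap from the HOMO of partner A to the LUMO of partner B at B3LYP-D3(BJ)/def2-SVP, 6.1 eV. The flow of charge between them is also available, and partner A has given up 0.04 e of charge at the transition state.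

The energies remain. By convention, the level is ωB97X-D/def2-TZVP//B3LYP-D3(BJ)/def2-SVP in the gas phase and the energies are given in electronic energy, unless something else is named; a barrier is counted from the complex of the two partners. A split of the climb from the separated molecules is available: the 10.0 kcal/mol of electronic energy to distort partner A, the 13.3 kcal/mol of electronic energy to distort partner B and the electronic interaction energy of -16.7 kcal/mol between them add up to the barrier of 6.6 kcal/mol in electronic energy above the separated molecules at B3LYP-D3(BJ)/def2-SVP in the gas phase. Between the two ends of the path the calculation finds a reaction energy in electronic energy between the minima at the two ends of the path at ωB97X-D/def2-TZVP//B3LYP-D3(BJ)/def2-SVP in the gas phase that comes to -50.8 kcal/mol. Counted from the complex, the saddle point stands for a barrier in electronic energy above the complex of the two partners at ωB97X-D/def2-TZVP//B3LYP-D3(BJ)/def2-SVP in the gas phase that comes to 12.2 kcal/mol. Against this number, the blind forecast of 12.5 kcal/mol for the barrier in electronic energy above the complex of the two partners at ωB97X-D/def2-TZVP//B3LYP-D3(BJ)/def2-SVP in the gas phase lies 0.3 kcal/mol over the calculated value and counts as a hit.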